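`Cc1nccn1-c1ccc(-c2c[n:6]([CH2:1][C:5]([N:2]([CH3:3])[c:7]3c(Cl)c(Cl)cc[cH:4]3)=[O:8])nn2)cc1`

The part that moves is the C5-N2 bond, the link between the carbonyl carbon C5 and the amide nitrogen N2 in this molecule: `Cc1nccn1-c1ccc(-c2c[n:6]([CH2:1][C:5]([N:2]([CH3:3])[c:7]3c(Cl)c(Cl)cc[cH:4]3)=[O:8])nn2)cc1`. What happens here is a turn around the bond from carbon to nitrogen in an N-aryl amide. N2 also carries the methyl carbon C3 and a benzene ring attached through C7. That ring has a pair of chlorines on neighbouring carbons, one of them next to C7, while the other neighbour of C7 is C4, which carries hydrogen. On its far side, C5 holds the methylene carbon C1, which leads to N6 of a five-membered triazole ring, and that ring bears a benzene ring ending in a methylimidazole. The atoms to follow are O8 on C5, and C3 and C7 on N2. The same drawing serves for start and finish. The origin of geometries and energies is OrbMol v2 (a neural network potential).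

The forecaster reasoned that the partial double-bond character of C5-N2 would vanish at the transition state, when the nitrogen lone pair turned away from the carbonyl. The forecaster held that the ortho chlorine and the tertiary nitrogen would keep the ring almost perpendicular to the amide plane, leaving little conjugation in either form. The starting form, it judged, pressed the electron-rich face of the ring against the oxygen lone pairs of O8, the less favoured arrangement for a tertiary anilide. In the end form the ring would lie next to the triazolylmethylene group on C5, where it could stack face-on with little strain, and the step was taken to run gently downhill. The barrier was placed below that of simple dialkyl amides, as the aryl ring drew on the nitrogen lone pair, the electron-poor ring weakened donation into the carbonyl, and the starting form was already destabilised. At the saddle point the forecaster pictured the nitrogen pyramidalising and the bond stretching toward a single bond.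

The potential was built to copy ωB97M-V with def2-TZVPD. The answer begins with the geometry of the turn. At the outset C7 stands on the side of O8, and at the finish C3 does. The torsion angle O8-C5-N2-C3 moves from about -175° through 67° at the top to about 5°, and the dihedral angle O8-C5-N2-C7 runs from about -10° through -62° at the top to about 165°. At the top C7 and C3 straddle the carbonyl plane and lean toward O8. The bond lengths come next. C5-N2 runs from 1.37 Å at the outset to 1.44 Å at the top and to 1.36 Å at the finish, and C5-O8 stands at 1.20 Å at the top, against 1.21 Å at the outset and 1.21 Å at the finish. The geometry at the nitrogen follows. At the top the angle sum at N2 comes to about 335°; it is 358° at the outset and 358° at the finish. Attention then passes to the neighbouring bonds. A turn about C1-C5 comes with the motion: the torsion angle N6-C1-C5-O8 is about 15° at the outset, 1° at the top and about 135° at the finish. N2-C7 turns as well on the way: the twist about N2-C7 (zero when flat) goes from about 75° at the outset to about 75° at the top and to about 65° at the finish. Just one of the two ways over the top was followed. The energies complete the account.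

Gas-phase electronic energy is meant, measured from the first minimum. The path demands a climb of 15.1 kcal/mol to the saddle point. A single initial conformer underlies the barrier. The step ends 5.2 kcal/mol below its start, which leaves a barrier of 20.3 kcal/mol for the way back.

Set against the forecast, the verdicts read as follows. The guess for the barrier, 14.0 kcal/mol, turned out 1.1 kcal/mol too low. The forecast of -2.3 kcal/mol for end minus start proved 2.9 kcal/mol too high. For the axis at the saddle point the forecast stood at 1.45 Å, 0.01 Å too long.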